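The bonds to be made and broken are read off this drawing: `C[C:4]#[N+:5][CH2-:1].C[C:7]([N+](=O)[O-])=[CH2:3]>>C[C:4]1=[N:5][CH2:1][C@@:7](C)([N+](=O)[O-])[CH2:3]1`. As drawn, from left to right, this step is a 1,3-dipolar cycloaddition of a nitrile ylide to an alkene. Two bonds form, C4-C3 and C1-C7, and each of them joins one end of the ylide to one carbon of the alkene. No pair of atoms is drawn as coming apart. C3-C7 drops to a single bond, and the carbon-nitrogen triple bond of the ylide becomes a double bond. On the left stands the nitrile ylide, a chain in which C4 bears a methyl group and has a triple bond to N5, and N5 is joined to the methylene carbon C1. N5 carries a formal plus charge and C1 a formal minus charge. Beside it stands the alkene, with a methylene end at C3 and, at C7, a methyl group and a nitro group. The product has a five-membered ring that holds one nitrogen. In that ring, C4 bears the methyl group and has a double bond to N5, and N5 and C1 carry no formal charge. C1 and C3 are methylene carbons, and C7 bears its methyl and nitro groups between them, with one configuration drawn at that centre. One set of geometries, optimised at B3LYP-D3(BJ)/def2-SVP, serves both levels; by reaction energy is meant the difference between the separate, relaxed molecules of the two sides; the comparison is of electronic energies in the gas phase. At B3LYP-D3(BJ)/def2-SVP this step's reaction energy is -72.9 kcal/mol; at ωB97M-V/def2-TZVP it is -79.9 kcal/mol; the shift is -7.0 kcal/mol. Over 262 counted steps of this class, the median shift is -6.6 kcal/mol and eight of ten fall between -7.9 kcal/mol and -5.8 kcal/mol; this step is among those counted and lies inside that span. For a further step in this class, take 6.6 kcal/mol off its reaction energy at B3LYP-D3(BJ)/def2-SVP to estimate the one at ωB97M-V/def2-TZVP, usually to within 1.3 kcal/mol, that span's farthest reach from its median; such a margin covers the move from one level to the other and says nothing of the error left at the second. For this step the rule yields -72.9 kcal/mol less 6.6 kcal/mol, that is -79.5 kcal/mol; at ωB97M-V/def2-TZVP the calculation gives -79.9 kcal/mol; the two values lie 0.4 kcal/mol apart, inside the margin.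

How often such an estimate holds was counted on some computed cases of the class; for further cases it may hold less often.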